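`CCC(CC)[S@@H+:3][SiH2-:4]>>CCC(CC)[S:3][SiH3:4]`

`Fc1c(F)c(F)c(C(c2c(F)c(F)c(F)c(F)c2F)[S@@H+:3][SiH2-:4])c(F)c1F>>Fc1c(F)c(F)c(C(c2c(F)c(F)c(F)c(F)c2F)[S:3][SiH3:4])c(F)c1F`

One class holds both reactions shown: taken from left to right as drawn, either one is a shift of a hydrogen from sulfur to silicon in the Lewis adduct of a silylene with a single thiol molecule, the second half of the insertion into the S-H bond, computed in the gas phase.

The single change between the two structures lies on the carbon bonded to S3: in the ethyl member that carbon holds two ethyl groups, in the pentafluorophenyl member two pentafluorophenyl rings, and in each it also holds one hydrogen atom. On the left-hand side of either member stands the adduct, in which S3 carries a formal positive charge and three bonds, to that carbon, to Si4 and to H3, while Si4 carries a formal negative charge and two hydrogen atoms. On the right-hand side stands a neutral molecule, in which S3 has two bonds, to the carbon and to Si4, and Si4 has three hydrogen atoms, the former H3 among them. The right-hand side has the Si4-H3 bond, which the left-hand side lacks, and the S3-H3 bond is lost. On both sides of each member, the changed groups stand on the carbon next to S3, one atom away from the sulfur whose bonds change and two atoms away from Si4.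

Which member has the lower, that is the more negative, reaction energy is said only for differences above 1.0 kcal/mol; the structures of reactants and products were optimised once, at B3LYP-D3(BJ)/def2-SVP, and both levels use them; the four reaction energies are electronic energies, computed for the gas phase; a reaction energy is, for both members, the difference between the reactant and the product, each at its lowest located minimum, left-hand side subtracted from right-hand side.

For the reaction energy at B3LYP-D3(BJ)/def2-SVP the calculation returns -42.8 kcal/mol for the ethyl member and -43.7 kcal/mol for the pentafluorophenyl member, 0.9 kcal/mol from each other: no lower member is named.

The reaction energies at ωB97M-V/def2-TZVP are -43.5 kcal/mol (the ethyl member) and -45.3 kcal/mol (the pentafluorophenyl member), so that the pentafluorophenyl member lies 1.8 kcal/mol lower.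

The difference, the pentafluorophenyl member's reaction energy less the ethyl member's, is what a formal exchange would cost or give: the pentafluorophenyl member's reaction forwards together with the ethyl member's backwards.

The shifts from B3LYP-D3(BJ)/def2-SVP to ωB97M-V/def2-TZVP are -0.7 kcal/mol (the ethyl member) and -1.6 kcal/mol (the pentafluorophenyl member); the difference between the two changes by 0.9 kcal/mol, from -0.9 kcal/mol to -1.8 kcal/mol.

The count for this class covers 123 pairs built from 117 reactions: signs aside, the median is 1.4 kcal/mol for a reaction energy's shift and 0.4 kcal/mol for a difference's change, and 0.7 kcal/mol bounds the change in eight pairs out of ten; for the 60 pairs that can be ranked at B3LYP-D3(BJ)/def2-SVP, the ranking at ωB97M-V/def2-TZVP is the same in 49, reversed in none and too close to call in 11; this pair was itself counted for the class.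

Given a further pair from this class, the difference at B3LYP-D3(BJ)/def2-SVP is kept as the estimate at ωB97M-V/def2-TZVP, with 0.7 kcal/mol either way covering eight cases out of ten; the lower member stays the lower in 49 of 60 pairs that can be ranked; for a single reaction energy the median shift is 1.4 kcal/mol: at least twice a difference's 0.4 kcal/mol; agreement between the two settings is counted; the accuracy of either level is a separate matter.

Held against that rule, this pair's difference changes by 0.9 kcal/mol, outside the rule's 0.7 kcal/mol; at B3LYP-D3(BJ)/def2-SVP no lower member can be named, while at ωB97M-V/def2-TZVP the pentafluorophenyl member lies lower.

How often such an estimate holds was counted on some computed cases of the class; for further cases it may hold less often.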